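`C[O:9][C@H:1](N)[C@H:6]1N[CH2:4]1`

On seeing the structures, the forecaster pictured two groups trading places across the link between C1 and C6. The forecaster reasoned that both migrating atoms would cross that link at once. It reasoned that each migrating atom would then be bound only in part to both carbons. To the forecaster, an arrangement of this kind should cost a great deal of energy.

What might soften that cost? The forecaster thought that the amino group on C1 could feed electron density to C1 as the methoxy oxygen departs. It thought that the ring nitrogen could do the same for C6. The forecaster argued that going from the three-membered ring to the four-membered ring should give some relief. Against this, the forecaster judged the methoxy group to be a poor migrating partner, and it expected the relief to be limited. Its guess for the barrier was built on that balance.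

What should the saddle point look like? The forecaster pictured the methylene carbon roughly midway between C1 and C6. It expected the two partial carbon-carbon bonds to be close to one another in length, with the breaking one expected to be somewhat the shorter. The forecaster concluded that the transition state would lie centrally between reactant and product.

Now the structures themselves. The reactant is `C[O:9][C@H:1](N)[C@H:6]1N[CH2:4]1`, an aziridine whose ring carbon C6 carries the carbon C1, and C1 in turn carries an amino group and the methoxy oxygen O9. The product is `C[O:9][C@H:6]1N[CH2:4][C@H:1]1N`, an azetidine. Reading one against the other, C1-C4 forms and C6-O9 forms, while C6-C4 breaks and C1-O9 breaks. The reacting atoms C1, C4, C6 and O9 make up a ring of four atoms at the transition state.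

How long is the new carbon-carbon contact at the saddle point? The optimised structure has C1-C4 measuring 2.37 Å at the transition state, against C1-C4 measuring 1.57 Å at the product end of the path. The blind forecast of 2.15 Å for C1-C4 at the transition state came out 0.22 Å too short.

And the ring bond that opens? It starts as C6-C4 measuring 1.48 Å at the reactant end of the path, and the calculation finds C6-C4 measuring 1.82 Å at the transition state. On this length: the forecast of 2.05 Å for C6-C4 came out 0.23 Å too long.

Where is the oxygen meanwhile? The same geometry shows C1-O9 measuring 2.38 Å and C6-O9 measuring 1.92 Å. This geometry is a true saddle point with a single imaginary frequency of 733i cm-1.

How far has each bond come? A convention is needed here: by bond order is meant the Wiberg bond order in the IAO basis, by charge the IAO charge, at B3LYP-D3(BJ)/def2-SVP. On the breaking side, C1-O9 has made 88% of its change in bond order at the transition state, and C6-C4 has made 55% of its change in bond order. On the forming side, C6-O9 has made 33% of its change in bond order, and C1-C4 has made 24% of its change in bond order. In the calculation, at the transition state, C6-C4 is less advanced than C1-O9. For the four bonds as a set, the analysis yields a synchronicity of 0.71 at the transition state.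

What do the atoms carry while this happens? The oxygen goes from O9 with a charge of -0.41 e at the reactant end of the path to O9 with a charge of -0.61 e at the transition state. For the carbon it is approaching, the values are C6 with a charge of -0.05 e at the reactant end of the path and C6 with a charge of 0.11 e at the transition state.

Where along the way does the saddle point stand? On average the four forming and breaking bonds stand at 50% of their change in bond order. As to its position, the blind forecast that the transition state would be central holds: this is a central transition state.

How high is it? For the energies, energies are given in electronic energy at M06-2X/def2-TZVP//B3LYP-D3(BJ)/def2-SVP in the gas phase, unless something else is named, and a barrier is counted from the minimum at the reactant end of the path. Between the two rings lies a 3.9 kcal/mol reaction energy in electronic energy between the minima at the two ends of the path at M06-2X/def2-TZVP//B3LYP-D3(BJ)/def2-SVP in the gas phase. The climb to the saddle point comes out as a barrier of 88.6 kcal/mol in electronic energy above the minimum at the reactant end of the path at M06-2X/def2-TZVP//B3LYP-D3(BJ)/def2-SVP in the gas phase. The blind forecast of 45.0 kcal/mol for the barrier in electronic energy above the minimum at the reactant end of the path at M06-2X/def2-TZVP//B3LYP-D3(BJ)/def2-SVP in the gas phase came out 43.6 kcal/mol too low.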